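`N#C[C:7]1(C#N)[CH2:5][N:4]1c1ccc(C(F)(F)F)cc1>>N#C[C-:7](C#N)[N+:4](c1ccc(C(F)(F)F)cc1)=[CH2:5]`

`COc1ccc([N:4]2[CH2:5][C:7]2(C#N)C#N)cc1>>COc1ccc([N+:4](=[CH2:5])[C-:7](C#N)C#N)cc1`

Read from left to right, both reactions drawn here are of one class: each is a ring opening of an aziridine to an azomethine ylide.

Same in both: a three-membered ring of N4, C5 and C7. N4 carries a benzene ring, C5 is a plain methylene carbon with two hydrogens, and C7 is a ring carbon with two cyano groups and no hydrogen. The change on those atoms is the same too. C7-C5 breaks, and it is the one bond that breaks; no new bond forms between atoms that were apart. N4-C5 rises to a double bond. N4 and C7 stay joined, and both cyano groups stay on C7.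

The one thing changed is the group on N4, and the difference lies at its far end. In the 4-(trifluoromethyl)phenyl member, the benzene ring has a trifluoromethyl group on the carbon opposite N4. In the 4-methoxyphenyl member, that same carbon has a methoxy group, attached through its oxygen. Note the position: the aryl group as a whole is bonded straight to N4, a reacting atom, but the varied substituent is further off, with the benzene ring between it and N4.

Products: with the ring open, each is a chain of C5, N4 and C7. C5 is a methylene end, double-bonded to N4. N4 has a formal positive charge and keeps its aryl group. C7 has a formal negative charge.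

Electronic energy and the gas phase hold for every barrier here; a gap is called only where it is larger than 1.0 kcal/mol; the zero of both barriers is the reactant at its lowest located minimum; no structure is optimised anew for either level: the geometries are those of B3LYP-D3(BJ)/def2-SVP.

The 4-(trifluoromethyl)phenyl member's barrier stands at 25.0 kcal/mol and the 4-methoxyphenyl member's at 23.8 kcal/mol at B3LYP-D3(BJ)/def2-SVP; between the two lies a gap of 1.2 kcal/mol, the 4-methoxyphenyl member being the lower.

At ωB97M-V/def2-TZVP one finds a barrier of 33.2 kcal/mol for the 4-(trifluoromethyl)phenyl member and of 31.7 kcal/mol for the 4-methoxyphenyl member; the 4-methoxyphenyl member's is the lower by 1.5 kcal/mol.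

With the change of level the 4-(trifluoromethyl)phenyl member's barrier moves by +8.2 kcal/mol and the 4-methoxyphenyl member's by +7.9 kcal/mol; the gap, the 4-methoxyphenyl member's barrier less the 4-(trifluoromethyl)phenyl member's, goes from -1.2 kcal/mol to -1.5 kcal/mol: a move of 0.3 kcal/mol.

Taking the counted pairs of the class together, 90 pairs of 50 reactions, a gap moves by 0.2 kcal/mol in the median where a barrier moves by 8.2 kcal/mol (sizes alone), and by 0.3 kcal/mol or less in eight pairs of ten; where the gap is called at B3LYP-D3(BJ)/def2-SVP, in 16 pairs, the order holds at ωB97M-V/def2-TZVP in 16, turns in none and is too close to call in none; this pair is one of those counted.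

As for a further pair of this class, the gap at ωB97M-V/def2-TZVP is usually found within 0.3 kcal/mol of the gap at B3LYP-D3(BJ)/def2-SVP; the barriers themselves move at least twice as far: 8.2 kcal/mol in the median against 0.2 kcal/mol; how true either level is lies outside these numbers.

This pair's own move of the gap, 0.3 kcal/mol, lies within the 0.3 kcal/mol of eight in ten; and the order stands: the lower barrier is the 4-methoxyphenyl member's at B3LYP-D3(BJ)/def2-SVP and at ωB97M-V/def2-TZVP.

How often such an estimate holds was counted on some computed cases of the class; for further cases it may hold less often.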